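`[CH2:8]=[O+:5][O-:7].O=C[C:9](Cl)=[CH2:3]`

What does it take to join these two molecules into a ring, and how high is the barrier for that step?

Start with the bonds at stake: C8-C9, O7-C3, C8-O5 and C9-C3, all four of them in the reaction `[CH2:8]=[O+:5][O-:7].O=C[C:9](Cl)=[CH2:3]>>O=C[C@:9]1(Cl)[CH2:8][O:5][O:7][CH2:3]1`. Look at the left side of the arrow. The three-atom partner `[CH2:8]=[O+:5][O-:7]` has a methylene carbon, C8, doubly bonded to the central oxygen O5, which bears a formal positive charge, and O5 carries the terminal oxygen O7, which bears a formal negative charge. The other partner `[CH2:3]=[C:9](Cl)C=O` has a carbon-carbon double bond between C9 and the methylene carbon C3, and C9 also bears a chlorine and a formyl group. Now read across the arrow. The carbon end of the three-atom partner has to reach C9, so C8-C9 forms. The oxygen end has to reach the methylene carbon, so O7-C3 forms. The two double bonds give way: C8-O5 drops to a single bond, and C9-C3 drops to a single bond. The two oxygens stay joined to each other, and the formal charges on O5 and O7 are gone in the product `O=C[C:9]1(Cl)[CH2:8][O:5][O:7][CH2:3]1`. That product has a five-membered ring that runs C9, C8, O5, O7, C3 and back to C9. Each methylene carbon, C8 and C3, ends up bonded to C9 on one side and to an oxygen on the other. C9 keeps its chlorine and its formyl group, and the carbon-oxygen double bond of the formyl group is drawn on both sides of the arrow. Both new bonds, C8-C9 and O7-C3, are made in the same step, and the transition state of that step has the exo shape, with the carbonyl of the formyl group s-cis to the reacting C9-C3 double bond.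

Each number in a solvent rests on single points at the gas-phase geometries, in electronic energy at B3LYP-D3(BJ)/def2-SVP, and is set against the gas phase; the barrier is counted from the complex of the two partners; up to 0.5 kcal/mol counts as about the same. For this step the calculation arrives at a barrier of 0.2 kcal/mol in the gas phase. In acetonitrile the conductor-like model raises the barrier by 0.3 kcal/mol and SMD raises it by 0.1 kcal/mol: both count as about the same as in the gas phase. In toluene the conductor-like model raises the barrier by 0.1 kcal/mol and SMD lowers it by 0.1 kcal/mol: both count as about the same as in the gas phase. Between the two solvents in the conductor-like model the barrier differs by 0.2 kcal/mol, which counts as about the same. The charges are IAO charges. The labelled atoms are, as drawn, C8, O5 and O7 of `[CH2:8]=[O+:5][O-:7]` with C9 and C3 of `[CH2:3]=[C:9](Cl)C=O`; at them C8-C9 and O7-C3 form, C8-O5 drops to a single bond, and C9-C3 drops to a single bond. Signs aside, the labelled atoms bear about as much charge at the transition state as at the reactant end of the path. Take 100 steps computed alike whose labelled atoms bear about as much charge, signs aside, at the transition state: acetonitrile in the conductor-like model lowers the barrier in 51 of them, leaves it about the same in 33 and raises it in 16; this step is among the 33 with about the same barrier; in SMD acetonitrile leaves this step's barrier about the same.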